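`CC(=O)N(C)c1cc[c:1](-[c:2]2[n:8][o:9][c:6](=O)[o:4]2)cc1`

I start with the drawing. A benzene ring carries two groups para to each other: an amide nitrogen bearing a methyl and an acetyl group, and, at C1, a heterocycle joined through C2. The heterocycle is a five-membered ring. C2 sits in it between N8 and O4, N8 is tied to O9, and O9 and O4 both reach C6, which also holds a carbonyl oxygen outside the ring.

The step as drawn is `CC(=O)N(C)c1cc[c:1](-[c:2]2[n:8][o:9][c:6](=O)[o:4]2)cc1>>CC(=O)N(C)c1cc[c:1]([N:8]=[C:2]=[O:4])cc1.O=[C:6]=[O:9]`. As drawn, from left to right, this step is a loss of carbon dioxide from a dioxazolone to an isocyanate (the Lossen type).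

I count the changes. C1-N8 forms. C1-C2 breaks, N8-O9 breaks and C6-O4 breaks. C2-O4 rises to a double bond, and O9-C6 rises to a double bond. The aryl carbon C1 ends up on N8, and C6 leaves with O9 and its carbonyl oxygen as carbon dioxide.

How high is the saddle point on the way there? And when I say the barrier, which number do I mean? I fix my terms now: energies are given in electronic energy at ωB97M-V/def2-TZVP//B3LYP-D3(BJ)/def2-SVP in the gas phase, unless something else is named, and a barrier is counted from the reactant at its lowest located minimum.

I begin with the bare electronic energy. The step needs a barrier in electronic energy above the reactant at its lowest located minimum at ωB97M-V/def2-TZVP//B3LYP-D3(BJ)/def2-SVP in the gas phase that comes to 45.9 kcal/mol.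

Now I add the zero-point energy. I write down a barrier in electronic energy with zero-point energy above the reactant at its lowest located minimum at ωB97M-V/def2-TZVP//B3LYP-D3(BJ)/def2-SVP in the gas phase that comes to 42.9 kcal/mol. As a shift, going from electronic energy to electronic energy with zero-point energy at B3LYP-D3(BJ)/def2-SVP in the gas phase lowers the barrier, counted from the reactant at its lowest located minimum, by 3.0 kcal/mol.

Next I take enthalpy. Here the step has a barrier in enthalpy above the reactant at its lowest located minimum at ωB97M-V/def2-TZVP//B3LYP-D3(BJ)/def2-SVP in the gas phase that comes to 43.5 kcal/mol.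

The free energy of activation is the difference in Gibbs energy between the saddle point and the starting minimum, the quantity that enters the rate of a step.

I take the harmonic form of it. The calculation arrives at a barrier in free energy (harmonic, 1 atm) above the reactant at its lowest located minimum at ωB97M-V/def2-TZVP//B3LYP-D3(BJ)/def2-SVP in the gas phase that comes to 41.5 kcal/mol.

Then I treat the low modes after Grimme. That treatment yields a barrier in free energy (low modes after Grimme, 1 atm) above the reactant at its lowest located minimum at ωB97M-V/def2-TZVP//B3LYP-D3(BJ)/def2-SVP in the gas phase that comes to 42.2 kcal/mol.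

The standard state comes next. The harmonic form now stands as a barrier in free energy (harmonic, 1 M) above the reactant at its lowest located minimum at ωB97M-V/def2-TZVP//B3LYP-D3(BJ)/def2-SVP in the gas phase that comes to 41.5 kcal/mol. The Grimme form stands as a barrier in free energy (low modes after Grimme, 1 M) above the reactant at its lowest located minimum at ωB97M-V/def2-TZVP//B3LYP-D3(BJ)/def2-SVP in the gas phase that comes to 42.2 kcal/mol.

Where does the step lead? The path ends with a -39.9 kcal/mol reaction energy in electronic energy between the minima at the two ends of the path at ωB97M-V/def2-TZVP//B3LYP-D3(BJ)/def2-SVP in the gas phase. It also carries a -44.7 kcal/mol reaction energy in electronic energy between the minima at the two ends of the path at B3LYP-D3(BJ)/def2-SVP in the gas phase.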